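Let us look at the groups around the reacting atoms in `C[N-:1][N+:2]#[C:7]C(F)(F)F.CC(C)O[CH:5]=[CH2:8]>>CC(C)O[C@H:5]1[C:7](C(F)(F)F)=[N:2][N:1](C)[CH2:8]1`. On the left, C7 carries a trifluoromethyl group and is joined to N2, and N2 is joined to N1, which carries a methyl group. N2 has the formal positive charge and N1 the formal negative one. In the partner, C5 bears the isopropoxy group and C8 is a methylene end. Two bonds form, C7-C5 and N1-C8, and the drawing closes a five-membered ring. C5-C8 drops to a single bond, and C7-N2, drawn triple on the left, is drawn double on the right.

The step drawn here, read from left to right, is a 1,3-dipolar cycloaddition of a nitrile imine to an alkene.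

The saddle point and the minima on both sides were optimised at B3LYP-D3(BJ)/def2-SVP, and at that saddle point the reacting atoms form a ring of five atoms. Every other level on our board is a single point on those geometries. We have two questions to put. How high is the barrier? And how far does that number differ from one level to the next?

From here on, the level is B3LYP-D3(BJ)/def2-SVP in the gas phase, the energies are given in electronic energy and a barrier is counted from the separated molecules, unless something else is named. We begin with the geometry's own numbers. The calculation arrives at a barrier of 3.4 kcal/mol in electronic energy above the separated molecules at B3LYP-D3(BJ)/def2-SVP in the gas phase. For the step as a whole, we write down a -65.8 kcal/mol reaction energy in electronic energy between the separate, relaxed molecules of the two sides at B3LYP-D3(BJ)/def2-SVP in the gas phase.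

Now the other levels, one name at a time. The saddle point comes out with a barrier of 6.4 kcal/mol in electronic energy above the separated molecules at M06-2X/6-31G(d)//B3LYP-D3(BJ)/def2-SVP in the gas phase. The two sides of the step are separated by a -73.6 kcal/mol reaction energy in electronic energy between the separate, relaxed molecules of the two sides at M06-2X/6-31G(d)//B3LYP-D3(BJ)/def2-SVP in the gas phase. With B3LYP-D3(BJ)/def2-SVP as the reference, M06-2X/6-31G(d)//B3LYP-D3(BJ)/def2-SVP gives a barrier, counted from the separated molecules, that is 3.0 kcal/mol higher, in electronic energy in the gas phase.

We keep the same name and change the basis set. On the board goes a barrier of 8.2 kcal/mol in electronic energy above the separated molecules at M06-2X/6-311+G(d,p)//B3LYP-D3(BJ)/def2-SVP in the gas phase. Beside it we write a -69.3 kcal/mol reaction energy in electronic energy between the separate, relaxed molecules of the two sides at M06-2X/6-311+G(d,p)//B3LYP-D3(BJ)/def2-SVP in the gas phase. With B3LYP-D3(BJ)/def2-SVP as the reference, M06-2X/6-311+G(d,p)//B3LYP-D3(BJ)/def2-SVP gives a barrier, counted from the separated molecules, that is 4.8 kcal/mol higher, in electronic energy in the gas phase.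

Keeping that basis set, we change the name. The computed saddle point has a barrier of 8.2 kcal/mol in electronic energy above the separated molecules at ωB97X-D/6-311+G(d,p)//B3LYP-D3(BJ)/def2-SVP in the gas phase. For the two sides we note a -69.4 kcal/mol reaction energy in electronic energy between the separate, relaxed molecules of the two sides at ωB97X-D/6-311+G(d,p)//B3LYP-D3(BJ)/def2-SVP in the gas phase. With B3LYP-D3(BJ)/def2-SVP as the reference, ωB97X-D/6-311+G(d,p)//B3LYP-D3(BJ)/def2-SVP gives a barrier, counted from the separated molecules, that is 4.8 kcal/mol higher, in electronic energy in the gas phase.

That leaves the last name on the board. Here we write a barrier of 8.8 kcal/mol in electronic energy above the separated molecules at ωB97M-V/def2-TZVP//B3LYP-D3(BJ)/def2-SVP in the gas phase. The last entry for the whole step is a -69.1 kcal/mol reaction energy in electronic energy between the separate, relaxed molecules of the two sides at ωB97M-V/def2-TZVP//B3LYP-D3(BJ)/def2-SVP in the gas phase. With B3LYP-D3(BJ)/def2-SVP as the reference, ωB97M-V/def2-TZVP//B3LYP-D3(BJ)/def2-SVP gives a barrier, counted from the separated molecules, that is 5.4 kcal/mol higher, in electronic energy in the gas phase.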